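`[CH2:9]=[NH+:8][CH2-:3].CC(C)O[CH:6]=[C:7](C)C`

Notes for later, one step, read from the drawing. C6 carries the isopropoxy group, bound through oxygen, and one hydrogen. Its neighbour across the double bond, C7, carries two methyl groups and no hydrogen. The alkene has one end with a single substituent and one end with two. In the other molecule, three heavy atoms form a chain: C9, N8, C3. C9 and C3 are both methylene carbons, each with two hydrogens and nothing else on it besides N8. N8 holds one hydrogen and the formal positive charge, C3 the formal negative charge, and C9 is joined to N8 by a double bond. Whole step as drawn: `[CH2:9]=[NH+:8][CH2-:3].CC(C)O[CH:6]=[C:7](C)C>>CC(C)O[C@@H:6]1[CH2:3][NH:8][CH2:9][C:7]1(C)C`.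

The step drawn here, read from left to right, is a 1,3-dipolar cycloaddition of an azomethine ylide to an alkene.

Reading the labels across the arrow: two bonds form, C9-C7 and C3-C6. C9 ends up on the carbon with the two methyl groups, C3 on the carbon with the isopropoxy group. C9-N8 drops to a single bond. C7-C6 drops to a single bond. The product, `CC(C)O[C@@H]1CNCC1(C)C`, is a five-membered ring holding one nitrogen, which keeps its hydrogen and carries no formal charge. The carbon with the isopropoxy group is drawn as a stereocentre there. The transition state in the calculation is the endo one, with isopropoxy as the reference group.

Two conventions before any number. What follows is electronic energy at B3LYP-D3(BJ)/def2-SVP in the gas phase, with each barrier counted from the complex of the two partners, wherever nothing else is named. The bond orders are of Wiberg's kind, in the IAO basis and the charges are IAO charges.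

Now the pairs to watch: C9 with C7, and C3 with C6. In the calculation, 1% into the stretch of the path in which the bonds change, the electronic energy at B3LYP-D3(BJ)/def2-SVP in the gas phase stands at 8.5 kcal/mol above the complex of the two partners; C9-C7 is 2.86 Å long (bond order 0.05), C3-C6 is 2.86 Å long (0.05).

Where does the transition state lie along this stretch? 37% of the stretch of the path in which the bonds change lies before the transition state. By bond order, how far have the two forming bonds come at that point? Early or late is judged here by the bond orders: on average the two forming bonds have come 28% of their way at the transition state (early under 40%, late over 60%), which makes it early; the place on the way, in per cent of the stretch, is a second measure. How high is that transition state? The climb comes out as a barrier of 13.6 kcal/mol in electronic energy above the complex of the two partners at B3LYP-D3(BJ)/def2-SVP in the gas phase. Beside it, the second level gives a barrier of 13.0 kcal/mol in electronic energy above the complex of the two partners at ωB97M-V/def2-TZVP//B3LYP-D3(BJ)/def2-SVP in the gas phase. As for the shape of the path, the path runs in one stage.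

How do C9-C7 and C3-C6 stand further along? On the computed path, 74% into the stretch of the path in which the bonds change, the electronic energy at B3LYP-D3(BJ)/def2-SVP in the gas phase stands at 8.2 kcal/mol below the complex of the two partners; C9-C7 is 1.96 Å long (bond order 0.75), C3-C6 is 2.03 Å long (0.74). The point at 74% of that stretch is not the path's end: its energy stands 41.8 kcal/mol above the minimum at the product end of the path. The step comes with a reaction energy that comes to -50.0 kcal/mol in electronic energy between the minima at the two ends of the path at B3LYP-D3(BJ)/def2-SVP in the gas phase. With the geometries unchanged, a better level, ωB97M-V/def2-TZVP, gives this step a reaction energy of -61.3 kcal/mol.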